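Drawn as `CCCN(CCC)[C@H]1CCn2c(ccc2[C:2](C(F)(F)F)=[O:4])C1.[RuH2:6]<-1<-2(<-[C-]#[O+])<-[P](C)(C)CC[NH:3]1CC[P]2(C)C>>CCCN(CCC)[C@H]1CCn2c(ccc2[C@@H:2](C(F)(F)F)[O-:4])C1.[RuH+:6]<-1<-2(<-[P](CC[NH:3]2CC[P]1(C)C)(C)C)<-[C-]#[O+]`, the step concerns the hydrogen H6 and the carbonyl carbon C2 of a trifluoromethyl ketone. As drawn, C2-H6 forms, and Ru6-H6 breaks. In kind, the step is a hydride transfer from ruthenium to a carbonyl carbon, which gives an ion pair. The ligands of Ru6 at the start include carbon monoxide and an amine pincer with two dimethylphosphino arms. A second hydride remains on Ru6, and the amine nitrogen N3 carries H3. The origin of the energies and coordinates is OrbMol v2, which is a neural network potential. The carbonyl carbon C2 bears a trifluoromethyl group and a pyrrole ring, and O4 is the carbonyl oxygen. At the start the two drawn molecules lie together as a single complex.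

The forecaster saw the structures, the type of step, the method and a remark on the start, and no number. The forecaster reasoned that the hydrides opposite each other on Ru6 weakened each other's bonds, leaving H6 loose and strongly hydridic. It judged that the carbon monoxide, opposite N3, did little to tame H6, and that the dimethylphosphino arms donated well and left the approach open. It expected H3 to hold O4, polarising the carbonyl and guiding C2 towards H6. It reasoned that the trifluoromethyl group made C2 strongly electrophilic, while the pyrrole ring, donating into the carbonyl, gave back part of that gain. It expected an easy transfer over a modest barrier. It judged charge separation costly in the gas phase, yet reasoned that lasting contact between the charged partners and a weakly basic fluorinated alkoxide left the end only slightly uphill. Finally, it placed the saddle slightly early to central, with Ru6-H6 modestly stretched and C2-H6 still long.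

The saddle point centres on H6. At the saddle point C2-H6 is 1.70 Å, while Ru6-H6 is 1.76 Å in the transition structure. The forecast of 1.60 Å for C2-H6 in the transition state was 0.10 Å too short, and the forecast of 1.87 Å for Ru6-H6 at the transition state ended up 0.11 Å too long. The amine arm of the pincer joins in through H3. O4···H3 is 1.89 Å in the transition structure, and N3-H3 reads 1.03 Å in the transition structure. The carbonyl and the metal frame complete the geometry. At the transition state O4-C2 reads 1.24 Å, and Ru6-N3 is 2.18 Å at the saddle. The angle Ru6-H6-C2 is 146° in the transition state, and the angle N3-H3-O4 is 153° at the saddle point. No bond lengths are given for the start and the end, as too few were checked. In the drawing of the end, C2 holds the former H6 beside O4, the trifluoromethyl group and the pyrrole ring, O4 bears a negative charge, and Ru6 bears a positive charge. At the end H6 still bridges to Ru6, though the drawing shows no bond. At the end H3 is still on N3 and holds O4, and the two ions lie together as a pair.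

Energies complete the account. OrbMol v2 imitates ωB97M-V/def2-TZVPD; a small network taught at this level on similar steps corrected its electronic energies. Zero-point energy is not part of the electronic energies, while a hydrogen moves in this step. Barriers count from the first minimum, in gas-phase electronic energy. The transfer requires a climb of 3.0 kcal/mol to the saddle point. The start is one located arrangement of the partners, in one conformer, which need not be the lowest. For the barrier the forecast came to 9.0 kcal/mol, 6.0 kcal/mol too high. Counted from the start, the final form is 6.3 kcal/mol lower, and the end faces a return barrier of 9.3 kcal/mol. The guess for the end minus the start, 3.0 kcal/mol, ended up 9.3 kcal/mol too high. The other steps of the cycle were not computed.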